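Which bonds change in the step below, between which atoms, and what barrier and what margin belong to it? The groups on the reacting atoms can be read from the reaction as drawn: `[H]/N=[C-:6]/[N+:2](=[N:3]/[H])[C:4](=C)C>>[H]/N=[C:6]([C:4](=C)C)/[N:2]=[N:3]/[H]`.

The steps of one class all share one pattern of changing bonds between the same elements; in this step a carbon-carbon bond forms and a carbon-nitrogen bond breaks; the members are steps that start from one molecule, taken from a public data set and computed anew. For the class it counts which bonds change and which of them share an atom, nothing else in the molecule; no member has more than 10 non-hydrogen atoms.

The reactant is an open chain, neutral overall, with formal charges on two neighbouring atoms. C6 carries the formal minus charge and has two neighbours: N2 and an imine nitrogen, joined to C6 by a double bond and bearing a hydrogen. N2 carries the formal plus charge and has three neighbours: C6, C4 and N3, the last through a double bond. N3 bears one hydrogen. C4 belongs to an isopropenyl group: besides N2, it bears a methyl group and, through a double bond, a methylene end. C6 and C4 share the neighbour N2 and are not bonded to each other. In the step, C4-N2 breaks and C6-C4 forms. The product has no formal charges. The new bond puts the isopropenyl group on C6, which now bears three neighbours: C4, N2 and the imine nitrogen. N2 now has two neighbours, C6 and N3.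

The two barriers told here count from the minimum at the reactant end of the path; in this class one molecule passes through the saddle point; all at B3LYP-D3(BJ)/def2-SVP, geometries and harmonic frequencies too, as an ideal gas at 298.15 K and 1 atm. Three terms lead from the electronic barrier to the free energy of activation: zero-point energy, thermal enthalpy, and minus the temperature times the entropy, each as a change. In free energy the barrier of this step reads 23.4 kcal/mol, in electronic energy 25.6 kcal/mol: they differ by the correction, -2.2 kcal/mol. Over 135 counted steps of the class: a median correction of -1.6 kcal/mol, -3.1 kcal/mol to -0.2 kcal/mol for four in five; this step's correction lies inside that range. With 1.6 kcal/mol taken off, the electronic barrier met the barrier in free energy within 1.5 kcal/mol in at least four of five counted steps; the same serves for a further step of the class. Here: 24.0 kcal/mol with the median correction, 23.4 kcal/mol by the calculation: 0.6 kcal/mol apart, inside the margin.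

How often such an estimate holds was counted on some computed cases of the class; for further cases it may hold less often.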